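What can be read off the drawing, before any calculation? The 4-bromophenyl member is the reaction `O=c1o[cH:5][cH:9][cH:6][cH:2]1.Brc1ccc([CH:3]=[CH2:7])cc1>>O=C1O[C@@H:5]2[CH:9]=[CH:6][C@H:2]1[C@@H:3](c1ccc(Br)cc1)[CH2:7]2`. Its ring partner is `O=c1[cH:2][cH:6][cH:9][cH:5]o1`, and its alkene is `[CH2:7]=[CH:3]c1ccc(Br)cc1`. The ends of the ring, C2 and C5, close onto the alkene carbons, C3 and C7: C2-C3 forms and C5-C7 forms. Along the way C3-C7, C2-C6 and C5-C9 drop to single bonds, and C6-C9 rises to a double bond. In the cyclopropyl member the alkene is `[CH2:7]=[CH:3]C1CC1`, with the ring partner unchanged. The group that varies therefore sits directly on C3, an atom that gains a bond, while C7 stays a methylene end in both.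

What should a group on C3 do to the barrier? The forecaster reasoned that the lactone carbonyl would make the ring electron-poor and that the alkene would act mainly as the donor. The forecaster argued that the aryl ring would raise the alkene's occupied frontier orbital and would spread charge or unpaired character from C3 as C2-C3 closed. The bromine at the far end should be a weak perturbation. The forecaster judged that the cyclopropyl group would donate through its bent ring bonds but that its conjugation would be weaker and more dependent on orientation. The forecaster expected the 4-bromophenyl member to have the lower barrier and guessed a gap between the two.

Energies are given in electronic energy at ωB97M-V/def2-TZVP//B3LYP-D3(BJ)/def2-SVP in the gas phase and a barrier is counted from the separated molecules, unless something else is named. The blind forecast that the 4-bromophenyl member would have the lower barrier holds: the barrier in electronic energy above the separated molecules at ωB97M-V/def2-TZVP//B3LYP-D3(BJ)/def2-SVP in the gas phase for the cyclopropyl member, 20.4 kcal/mol, is higher than that for the 4-bromophenyl member, 18.2 kcal/mol. The size of the gap: the blind forecast of 2.0 kcal/mol for the gap by which the 4-bromophenyl member would lie below the other, both barriers taken in electronic energy above the separated molecules at ωB97M-V/def2-TZVP//B3LYP-D3(BJ)/def2-SVP in the gas phase, came out 0.2 kcal/mol too small, which counts as a hit. Set side by side, the barrier in electronic energy above the separated molecules at ωB97M-V/def2-TZVP//B3LYP-D3(BJ)/def2-SVP in the gas phase of the 4-bromophenyl member lies 2.2 kcal/mol below that of the cyclopropyl member.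

A sceptic now wants to see the two transition states themselves. For what comes next, by bond order is meant the Wiberg bond order in the IAO basis, by charge the IAO charge, at B3LYP-D3(BJ)/def2-SVP. Start at the carbon that carries the group: how long is C2-C3 in each? C2-C3 at the transition state of the cyclopropyl member, 2.36 Å, is shorter than that bond at the transition state of the 4-bromophenyl member, 2.50 Å. And the other new bond, out at the methylene end? C5-C7 at the transition state of the 4-bromophenyl member, 1.99 Å, is shorter than that bond at the transition state of the cyclopropyl member, 2.08 Å.

How do the two bonds stand within each member? For the 4-bromophenyl member, C2-C3 at the transition state of the 4-bromophenyl member, 2.50 Å, is longer than C5-C7, 1.99 Å, and C5-C7 is further along than C2-C3 at the transition state of the 4-bromophenyl member. The cyclopropyl member has its own pair: C5-C7 at the transition state of the cyclopropyl member, 2.08 Å, is shorter than C2-C3, 2.36 Å. Where on the path do these saddle points stand? The transition state is early in both members.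

What about the reacting carbons themselves? The two members are about the same in the charge on C2, the charge on C5, the charge on C3 and the charge on C7, all at the transition state. And where does each member end up? The reaction energy in electronic energy between the separate, relaxed molecules of the two sides at ωB97M-V/def2-TZVP//B3LYP-D3(BJ)/def2-SVP in the gas phase for the 4-bromophenyl member, -28.9 kcal/mol, is higher than that for the cyclopropyl member, -30.7 kcal/mol.

One check remains, at the level used for the geometries. The barrier in electronic energy above the separated molecules at B3LYP-D3(BJ)/def2-SVP in the gas phase for the 4-bromophenyl member, 13.5 kcal/mol, is lower than that for the cyclopropyl member, 16.4 kcal/mol.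

Does the C2-C3 distance at the transition state go along with the barrier here?

In this pair the lower barrier in electronic energy above the separated molecules at ωB97M-V/def2-TZVP//B3LYP-D3(BJ)/def2-SVP in the gas phase goes with the longer C2-C3 distance at the transition state.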